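`Clc1ccc([CH:8]=[N+:1]=[N-:9])cc1.N#C[C:6]#[C:3]C#N`

Let us put the bonds on the board. Two bonds have to be made: C8-C6 forms, and N9-C3 forms. Nothing is cut outright. The whole change, with labels, is `Clc1ccc([CH:8]=[N+:1]=[N-:9])cc1.N#C[C:6]#[C:3]C#N>>N#C[C:6]1=[C:3](C#N)[N:9]=[N:1][C@@H:8]1c1ccc(Cl)cc1`.

Now the partners. The one that carries three of the reacting atoms is `Clc1ccc([CH:8]=[N+:1]=[N-:9])cc1`. C8 bears a hydrogen and the chlorophenyl ring, N1 sits in the middle with a formal positive charge, and N9 is the terminal nitrogen with a formal negative charge. The other partner is `N#C[C:6]#[C:3]C#N`, a triple bond between C6 and C3 with a cyano group on each end. As drawn it is symmetric, so the two alkyne carbons differ only in which end of the three-atom unit they meet.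

In the product `N#C[C:6]1=[C:3](C#N)[N:9]=[N:1][C@@H:8]1c1ccc(Cl)cc1` a ring closes through C8, C6, C3, N9 and N1. Reading the drawings, C8-N1 drops to a single bond, and C6-C3 goes from triple to double. At the saddle point the reacting atoms form a ring of five.

So what do we want to know? How many stages does the path have? Where on it does the transition state lie? How high is it? And where along the way does each of the two new bonds come to the midpoint of its change?

Two conventions, then we walk. For the energies, barriers are counted from the complex of the two partners; unless something else is named they are given in electronic energy, in the gas phase, at B3LYP-D3(BJ)/def2-SVP. For the bonding, the charges are IAO charges and the bond orders are of Wiberg's kind, in the IAO basis.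

On the shape of the path, the path runs in one stage. That leaves us one saddle point to locate, and we look at the two gaps that must close, from C8 to C6 and from N9 to C3. On the reactant side of the summit we stop once: 26% into the stretch of the path in which the bonds change, the electronic energy at B3LYP-D3(BJ)/def2-SVP in the gas phase stands at 10.9 kcal/mol above the complex of the two partners; C8-C6 is 2.32 Å long (bond order 0.21), N9-C3 is 2.42 Å long (0.16).

Where is the top from here? In the calculation the transition state comes at 35% of the stretch of the path in which the bonds change, and judged by how far the bond changes have come, the transition state is early. The height of that summit is a barrier in electronic energy above the complex of the two partners at B3LYP-D3(BJ)/def2-SVP in the gas phase that comes to 11.7 kcal/mol. A single-point energy on the same geometry yields a barrier in electronic energy above the complex of the two partners at ωB97M-V/def2-TZVP//B3LYP-D3(BJ)/def2-SVP in the gas phase that comes to 11.5 kcal/mol.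

Now the midpoints of the two new bonds, each taken by itself. For the carbon-carbon bond, C8-C6 reaches half of its change at 48% of the stretch of the path in which the bonds change. For the nitrogen-carbon bond, N9-C3 reaches half of its change at 61% of that stretch.

Beyond both of those marks we stop a second time and look at the same two distances, and at where the energy stands with respect to the complex: 73% into the stretch of the path in which the bonds change, the electronic energy at B3LYP-D3(BJ)/def2-SVP in the gas phase stands at 9.2 kcal/mol below the complex of the two partners; C8-C6 is 1.68 Å long (bond order 0.84), N9-C3 is 1.91 Å long (0.67).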